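Nothing is made or broken here. Each atom keeps the same neighbours from the first drawing to the last, and only the arrangement in space changes.

The step, each time, is a turn around the carbon-nitrogen bond in an N-aryl amide.

I want these molecules ranked, and I begin by reading what each axis carries.

A neural network potential named OrbMol v2 yielded both geometries and energies.

First I take `CC1(C)Sc2ccccc2C(O)=C1[C:5](=[O:3])[NH:4][c:1]1cccc(Cl)c1`, compound P. Its axis is C5-N4. C5 carries O3 and a ring carbon of an alkene, and that ring also holds sulfur, a hydroxyl group and a carbon with a pair of methyl groups, with a benzene ring fused on. N4 carries H4 and C1, and C1 belongs to a benzene ring with a chlorine at the meta position.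

At the start C1 of compound P stands on the side of O3, and at the end H4 does.

Now I take `Cc1nn(C)c(C(=O)NCc2ccc(C(C)(C)C)cc2)[c:8]1[NH:7][C:10](C)=[O:6]`, compound Q. Its axis is C10-N7. C10 carries O6 and a methyl group. N7 carries H7 and C8, and C8 sits in a pyrazole ring. One neighbour of C8 holds a methyl group, and the other holds a second amide, which leads out to a benzyl group with a tertiary butyl group on its far end.

C8 and H7 of compound Q trade places: C8 is on the side of O6 at the start, H7 at the end.

Then I take `O=C(c1ccc2n[c:13]([NH:16][C:15](=[O:12])[C:14](F)(F)F)cn2c1)c1cc2ccccc2[nH]1`, compound R. Its axis is C15-N16. C15 carries O12 and C14, and C14 holds its fluorines as a trifluoromethyl group. N16 carries H16 and C13. C13 sits in the five-membered half of a fused bicyclic ring with a bridgehead nitrogen, and a ketone on the other half links it to an indole.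

At the start C13 of compound R stands on the side of O12, and at the end H16 does.

How do the barriers rank?

The potential approximates ωB97M-V with def2-TZVPD.

I take the energies in the order of the drawings.

Gas-phase electronic energy is meant, measured from the first minimum.

I write down a barrier of 10.5 kcal/mol for compound P.

Each barrier comes from one starting conformer only.

Now I check the geometry of that step. C5-N4 of compound P reads 1.44 Å at the saddle, against 1.36 Å at the start and 1.38 Å at the end. A turn about N4-C1 of compound P comes with the motion. Counted from the start, the final form of compound P is 4.1 kcal/mol higher.

The next entry in my notes is a barrier of 15.7 kcal/mol for compound Q. C10-N7 of compound Q is 1.37 Å at the start, 1.45 Å in the transition structure and 1.38 Å at the end. The step of compound Q ends 3.2 kcal/mol above its start.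

The last entry is a barrier of 20.8 kcal/mol for compound R. At the saddle point C15-N16 of compound R comes to 1.43 Å; it is 1.35 Å at the start and 1.36 Å at the end. A turn about C13-N16 of compound R comes with the motion. The group joined through C15-C14 of compound R turns as well. The end of compound R lies 7.1 kcal/mol above the start.

One transition state was found in each molecule, and others may exist.

I set the entries side by side.

The barriers rise in the order compound P, compound Q, compound R.

I look back at the drawings once again. The carbonyl carbons carry a ring carbon, a methyl group and a trifluoromethyl group, and the nitrogens carry three unlike rings.

These molecules differ in more than the groups beside the axis.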